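In `C/[C:8](=[CH:9]/[C:6](C(F)(F)F)=[O:4])[O:3][C:1](=O)c1ccco1>>C[C:8](/[CH:9]=[C:6](/C(F)(F)F)[O:4][C:1](=O)c1ccco1)=[O:3]`, a methyl group sits on C8, a hydrogen on C9, a trifluoromethyl group on C6 and a furan ring on the acyl carbon C1.

As drawn, from left to right, this step is a 1,5-shift of an acyl group between the two oxygens of an enol ester of a 1,3-dicarbonyl compound.

In the reactant, C8 holds O3 by a single bond and C9 by a double bond, and that double bond is drawn with O3 and C6 on the same side. C6 is a ketone carbon, double-bonded to O4 and singly bonded to C9. O3 links C8 to C1. C1 also has a carbonyl oxygen of its own, which carries no label and stands outside the bonds that change. The furan ring is joined to C1 through the ring carbon next to the ring oxygen, and none of its atoms is a reacting atom. The reacting atoms form a chain from O3 through C8, C9 and C6 to O4, and C1 is bonded to the O3 end as drawn on the left.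

At the acyl carbon, O3-C1 breaks and O4-C1 forms. Along the chain, C9-C8 drops to a single bond and C6-C9 rises to a double bond. At the two oxygens, C8-O3 rises to a double bond and O4-C6 drops to a single bond. In the product, C8 bears the methyl group and O3 as a ketone oxygen, C6 bears the trifluoromethyl group and O4, and O4 carries the acyl group. The new C6-C9 double bond is drawn with C8 and O4 on the same side.

Counted from the reactant at its lowest located minimum; in this class one molecule passes through the saddle point; all at B3LYP-D3(BJ)/def2-SVP in the gas phase, the geometries and harmonic frequencies too.

Zero-point energy is what a molecule's vibrations keep at absolute zero; a barrier takes in its change from starting point to saddle point.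

In electronic energy 16.3 kcal/mol, with zero-point energy 15.4 kcal/mol: this reaction's correction comes to -0.9 kcal/mol.

213 reactions counted for the class: a median correction of -0.5 kcal/mol, four in five between -0.9 kcal/mol and -0.3 kcal/mol.

For a further reaction of the class: its electronic barrier less 0.5 kcal/mol, margin 0.4 kcal/mol: enough in at least four of five counted reactions.

16.3 kcal/mol less 0.5 kcal/mol leaves 15.8 kcal/mol; computed: 15.4 kcal/mol; the gap, 0.4 kcal/mol, lies inside the margin.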